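The ring of atoms in which the bonds change is the place to start in `CS[c:7]1o[cH:6][cH:4][cH:5]1.COC(=O)OC[CH:2]=[O:8]>>COC(=O)OC[C@H:2]1[C@:7]2(SC)O[C@@H:6]([CH:4]=[CH:5]2)[O:8]1`: at the saddle point it holds six atoms, C7, C5, C4, C6, O8 and C2. Two molecules stand on the left. One is a furan with a methylthio group on C7; C6 is the ring carbon on the other side of the ring oxygen. The other is an aldehyde, with C2 double-bonded to O8, and C2 carries a methylene that holds a methyl carbonate.

Across the arrow, C7-C2 forms and C6-O8 forms. C2-O8 drops to a single bond. C7-C5 drops to a single bond, C4-C6 drops to a single bond, and C5-C4 rises to a double bond. As drawn, from left to right, this step is a hetero-Diels-Alder reaction of a diene with a heterodienophile.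

The saddle point and the minima on both sides were optimised at B3LYP-D3(BJ)/def2-SVP, and every other level in this account is a single point on those geometries. For anyone planning this step, two things are open. How high is the climb to the saddle point, and how far does that number differ from one level to the next? And how much energy separates the two sides?

Unless the sentence names something else, read every energy as electronic energy at B3LYP-D3(BJ)/def2-SVP in the gas phase and every barrier as measured from the separated molecules.

Starting with the level that located the saddle point, the calculation arrives at a 17.6 kcal/mol barrier in electronic energy above the separated molecules at B3LYP-D3(BJ)/def2-SVP in the gas phase. The first single point returns a 28.4 kcal/mol barrier in electronic energy above the separated molecules at B3LYP/6-31G(d)//B3LYP-D3(BJ)/def2-SVP in the gas phase. Another yields a 21.1 kcal/mol barrier in electronic energy above the separated molecules at M06-2X/def2-TZVP//B3LYP-D3(BJ)/def2-SVP in the gas phase. A third brings an 18.7 kcal/mol barrier in electronic energy above the separated molecules at PBE0-D3(BJ)/def2-TZVP//B3LYP-D3(BJ)/def2-SVP in the gas phase. A fourth supplies a 24.5 kcal/mol barrier in electronic energy above the separated molecules at ωB97X-D/def2-TZVP//B3LYP-D3(BJ)/def2-SVP in the gas phase.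

Now the two ends of the path. The level of the optimisation assigns the step a reaction energy of 0.6 kcal/mol in electronic energy between the separate, relaxed molecules of the two sides at B3LYP-D3(BJ)/def2-SVP in the gas phase. Taken at the first single point, the step has a reaction energy of 9.9 kcal/mol in electronic energy between the separate, relaxed molecules of the two sides at B3LYP/6-31G(d)//B3LYP-D3(BJ)/def2-SVP in the gas phase. The second single point assigns it a reaction energy of -0.6 kcal/mol in electronic energy between the separate, relaxed molecules of the two sides at M06-2X/def2-TZVP//B3LYP-D3(BJ)/def2-SVP in the gas phase. The third assigns it a reaction energy of -2.1 kcal/mol in electronic energy between the separate, relaxed molecules of the two sides at PBE0-D3(BJ)/def2-TZVP//B3LYP-D3(BJ)/def2-SVP in the gas phase. The fourth assigns it a reaction energy of 2.7 kcal/mol in electronic energy between the separate, relaxed molecules of the two sides at ωB97X-D/def2-TZVP//B3LYP-D3(BJ)/def2-SVP in the gas phase.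

Back at the saddle point, how far does each barrier stand from the one at the level of the optimisation? Start with the first single point: with B3LYP-D3(BJ)/def2-SVP as the reference, B3LYP/6-31G(d)//B3LYP-D3(BJ)/def2-SVP gives a barrier, counted from the separated molecules, that is 10.8 kcal/mol higher, in electronic energy in the gas phase. For the second, with B3LYP-D3(BJ)/def2-SVP as the reference, M06-2X/def2-TZVP//B3LYP-D3(BJ)/def2-SVP gives a barrier, counted from the separated molecules, that is 3.5 kcal/mol higher, in electronic energy in the gas phase. For the third, with B3LYP-D3(BJ)/def2-SVP as the reference, PBE0-D3(BJ)/def2-TZVP//B3LYP-D3(BJ)/def2-SVP gives a barrier, counted from the separated molecules, that is 1.1 kcal/mol higher, in electronic energy in the gas phase. And for the fourth, with B3LYP-D3(BJ)/def2-SVP as the reference, ωB97X-D/def2-TZVP//B3LYP-D3(BJ)/def2-SVP gives a barrier, counted from the separated molecules, that is 6.9 kcal/mol higher, in electronic energy in the gas phase.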